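Read off the drawing, the reacting atoms sit on a short chain with a carbonyl group at one end and a primary alcohol at the other: `CN(N)[C:5](C[CH:1](O)[CH2:9][OH:4])=[O:3]>>CN(N)[C:5]1([OH:3])C[CH:1]1O.[O:4]=[CH2:9]`. A carbon-carbon bond forms, a hydrogen-oxygen bond forms, a carbon-carbon bond breaks, a hydrogen-oxygen bond breaks, a carbon-oxygen single bond becomes a double bond and a carbon-oxygen double bond becomes a single bond: this pattern the step shares with the other members of its class, steps that start from one molecule, all from two public data sets, all recomputed alike. The sorting looks at the changing bonds and at which of them share an atom, at nothing beyond in the molecule; the members hold up to 10 non-hydrogen atoms.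

The reactant is one open chain of four carbons. At one end stands C5, a carbonyl carbon that holds O3 and a nitrogen; that nitrogen carries a methyl group and an amino group. One methylene links C5 to C1, a carbon with a hydroxyl group and one hydrogen of its own. C1 is bonded to C9, a methylene end, and C9 holds the hydroxyl oxygen O4, whose hydrogen is H4.

The step joins the two carbons on either side of the chain's inner methylene: C1-C5 forms, and C1-C9 breaks, which takes C9 and O4 off the chain. H4 passes from O4 to O3: O4-H4 breaks and O3-H4 forms. C9-O4 rises to a double bond, and C5-O3 drops to a single bond. At the saddle point C1, C5, O3, H4, O4 and C9 form a ring of the reacting atoms.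

Two molecules leave the step. One is formaldehyde, `[CH2:9]=[O:4]`, made of C9 and O4 with their hydrogens. The other, `CN(N)[C:5]1([OH:3])C[CH:1]1O`, is new by its three-membered carbon ring of C1, C5 and the methylene, in which C5 bears the new hydroxyl group of O3 and the former H4, and C1 bears C5 where C9 stood.

The geometries come from B3LYP-D3(BJ)/def2-SVP; the barriers, electronic energies in the gas phase, count from the minimum at the reactant end of the path. Between B3LYP/def2-SVP and B3LYP-D3(BJ)/def2-SVP this step's barrier moves by -1.3 kcal/mol: from 77.9 kcal/mol to 76.6 kcal/mol. Among the 178 steps of its class computed alike the median move is -0.9 kcal/mol; between -1.9 kcal/mol and 0.0 kcal/mol lie eight of ten: this step lies inside that span. The class moves by -0.9 kcal/mol in the median, by less than its allowance; on a single step the median may help or not; what carries over to a next step computed alike is the barrier at B3LYP/def2-SVP plus the class's median, with an allowance of 1.0 kcal/mol, as an estimate of the barrier at B3LYP-D3(BJ)/def2-SVP: it held in eight of ten or more of these steps. Taken as it is, this step's barrier at B3LYP/def2-SVP misses the one at B3LYP-D3(BJ)/def2-SVP by 1.3 kcal/mol; once the median is added the distance is 0.4 kcal/mol (the sum: 77.0 kcal/mol): within the allowance. The 178 steps counted include this step.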